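`CC[C:8](CC)=[C:9]=O.[CH:2]#[CH:6]>>CC[C:8]1(CC)[C:9](=O)[CH:2]=[CH:6]1`

`O=[C:9]=[C:8](F)F.[CH:2]#[CH:6]>>O=[C:9]1[C:8](F)(F)[CH:6]=[CH:2]1`

As drawn, from left to right, either reaction is a [2+2] cycloaddition of a ketene with an alkyne to a cyclobutenone.

The alkyne is the same in the ethyl member and the fluoro member: two carbons, C2 and C6, each carrying one hydrogen. The partner in each is a ketene, in which C9 carries the oxygen as a carbonyl and is double-bonded to C8. Two bonds form in each reaction, C8-C6 and C9-C2. C8-C9 drops to a single bond, and C2-C6 is a triple bond in the alkyne and a double bond in the product. The one change sits on C8, an atom that takes on a new bond: the ethyl member has two ethyl groups there, the fluoro member two fluorine atoms. Each product is a cyclobutenone, a four-membered carbon ring holding a ketone and one ring double bond. The ring carbon beside the carbonyl bears the two ethyl groups in the ethyl member and the two fluorine atoms in the fluoro member.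

No lower barrier is named where the two lie within 1.0 kcal/mol; for either member a barrier is the height above the separated molecules; both kinds of energy are asked on one set of geometries, optimised at B3LYP-D3(BJ)/def2-SVP, with the harmonic frequencies from there; all barriers here come from one level, B3LYP-D3(BJ)/def2-SVP, in the gas phase; the zero-point-corrected energy is the electronic energy plus the zero-point energy of the harmonic vibrations.

The ethyl member's barrier stands at 24.6 kcal/mol and the fluoro member's at 6.3 kcal/mol in electronic energy, a gap of 18.3 kcal/mol with the fluoro member as the lower.

In the zero-point-corrected energy the barrier is 25.1 kcal/mol for the ethyl member and 6.8 kcal/mol for the fluoro member; the gap is 18.3 kcal/mol, and the lower barrier is the fluoro member's.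

With the change of the kind of energy the ethyl member's barrier moves by +0.5 kcal/mol and the fluoro member's by +0.5 kcal/mol: taken as the fluoro member's barrier less the ethyl member's, the gap is -18.3 kcal/mol before the change and after, no move to the tenth.

Across 60 counted pairs of 53 reactions in this class, a gap moves by 0.2 kcal/mol in the median where a barrier moves by 0.4 kcal/mol (sizes alone), and by 0.4 kcal/mol or less in eight pairs of ten; of the 50 pairs whose gap is called in electronic energy, the order is kept in the zero-point-corrected energy by 47, turned round by none and too close to call for 3; this pair is among those counted.

When a further pair of the class is taken up, carry the gap over from electronic energy to the zero-point-corrected energy unchanged and allow 0.4 kcal/mol, which covers eight cases of ten; a single barrier is another matter: its median move, 0.4 kcal/mol, is at least twice the gap's, 0.2 kcal/mol; the 0.4 kcal/mol comes from the spread of the gaps' moves and holds nothing of the error of the harmonic treatment.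

For this pair the gap's move is 0.0 kcal/mol: within the 0.4 kcal/mol of eight in ten; the order of the two holds, with the fluoro member the lower in electronic energy as in the zero-point-corrected energy.

How often such an estimate holds was counted on some computed cases of the class; for further cases it may hold less often.

Outside that comparison, on the same geometries, the more reliable ωB97M-V/def2-TZVP gives electronic barriers of 32.9 kcal/mol for the ethyl member and 11.1 kcal/mol for the fluoro member.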